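Two bonds have to be made in `O=C(C(F)(F)F)[C:3]#[N+:5][S-:9].COC[C:7]#[N:8]>>COC[c:7]1[s:9][n:5][c:3](C(=O)C(F)(F)F)[n:8]1`: C3-N8 and S9-C7. As drawn, from left to right, this step is a 1,3-dipolar cycloaddition of a nitrile sulfide to a cyano group. The nitrile sulfide carries a trifluoroacetyl group, whose carbonyl carbon is attached to C3. In this reactant, C3 is triple-bonded to N5, and N5 is attached to the terminal sulfur S9. The drawing places a formal positive charge on N5 and a formal negative charge on S9. The other reactant is methoxyacetonitrile, a neutral molecule whose cyano group consists of C7 and N8, joined by a triple bond, with a methoxymethyl group on C7. The product is a neutral five-membered ring of one sulfur, two nitrogen and two carbon atoms, and it bears no formal charges. The new bond C3-N8 joins the carbon bearing the trifluoroacetyl group to the nitrogen of the cyano group. The new bond S9-C7 joins the terminal sulfur to the carbon bearing the methoxymethyl group. C3, N5 and S9 of the nitrile sulfide and C7 and N8 of the cyano group make up the ring, which reads from C7 as S9, N5, C3, N8. C3-N5 drops to a ring bond on the right, and N8-C7 drops to a ring bond there too. The two reactants combine with no atom lost. Each reaction energy is the difference between the separate, relaxed molecules of the two sides: what the product side has, less what the reactant side has; a single level serves throughout, B3LYP-D3(BJ)/def2-SVP in the gas phase, for geometries and harmonic frequencies too; in this class two molecules become one. For this step the calculation gives a reaction energy of -55.6 kcal/mol in electronic energy and of -52.3 kcal/mol with zero-point energy: its correction is +3.3 kcal/mol. Zero-point energy is what vibrations hold even at absolute zero; where two molecules join, part of their translation and rotation turns into new vibrations, which add to the product side's zero-point energy. For the 22,029 computed steps of whatever class in which two molecules become one, the largest with 28 non-hydrogen atoms, the median correction is +4.5 kcal/mol, four in five from +3.4 kcal/mol to +5.6 kcal/mol; without a class to go by, the estimate is the electronic reaction energy plus 4.5 kcal/mol, give or take 1.1 kcal/mol. That margin comes from the classes counted, most of them cycloadditions, and holds less often outside them. +3.7 kcal/mol is the median correction of 61 counted steps of this one class; four in five of them lie from +3.4 kcal/mol to +4.9 kcal/mol; this step lies under that range. On a further step of the class the estimate of the reaction energy with zero-point energy is its electronic reaction energy plus 3.7 kcal/mol, give or take 1.2 kcal/mol, as far as that range reaches from the median; what the margin covers is the correction's spread, not the error of a reaction energy. Here the rule by the count of molecules yields -51.1 kcal/mol and the calculation -52.3 kcal/mol: a gap of 1.2 kcal/mol, outside that rule's margin of 1.1 kcal/mol. By the class's median, -55.6 kcal/mol plus 3.7 kcal/mol, the estimate for this step is -51.9 kcal/mol: a gap of 0.4 kcal/mol to the computed -52.3 kcal/mol, inside the class's margin of 1.2 kcal/mol; here the class's rule comes nearer; since the class's margin is the longer side of the class's range, a step beyond the end nearer the median can still lie inside that margin. For steps much like this one the more reliable ωB97M-V/def2-TZVP puts the electronic reaction energy about 8 kcal/mol lower than B3LYP-D3(BJ)/def2-SVP does, which would make it about -64 kcal/mol for this step.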